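`Br[C:6]#[N+:9][O-:8].C[C:2]1=[CH:5]C1`

Your two new bonds, C6-C5 and O8-C2, are the place to begin in this reaction: `Br[C:6]#[N+:9][O-:8].C[C:2]1=[CH:5]C1>>C[C@:2]12C[C@H:5]1[C:6](Br)=[N:9][O:8]2`. As drawn, from left to right, this step is a 1,3-dipolar cycloaddition of a nitrile oxide to an alkene. What are the two molecules on the left? One is the nitrile oxide `[O-:8][N+:9]#[C:6]Br`: C6 carries bromine and a triple bond to N9, N9 carries the formal positive charge, and O8 carries the formal negative one. The other is the cyclopropene `C[C:2]1=[CH:5]C1`, a three-membered ring whose double bond C5-C2 has a methyl group on C2 and a hydrogen on C5. Which end joins which? Oxygen O8 takes the methyl-bearing C2, and C6 takes the hydrogen-bearing C5. And what is gone on the right? No bond breaks outright: C5-C2 drops to a single bond, C6-N9 is triple on the left and double on the right, and the formal charges have disappeared. The right side is one molecule, `C[C@:2]12C[C@H:5]1[C:6](Br)=[N:9][O:8]2`, in which a five-membered ring of C2, C5, C6, N9 and O8 shares C5-C2 with the three-membered ring. Both reaction energies are taken between the separate, relaxed molecules of the two sides, the reactant side's energy being taken off the product side's; energies, geometries and harmonic frequencies alike come from B3LYP-D3(BJ)/def2-SVP, gas phase; the class is one in which two molecules become one. A correction of +4.4 kcal/mol leads from this step's reaction energy of -75.4 kcal/mol in electronic energy to -71.0 kcal/mol with zero-point energy. Zero-point energy is what vibrations hold even at absolute zero; one molecule made from two has more vibrations than the two had together. Class aside, over 22,029 computed steps in which two molecules become one, none larger than 28 non-hydrogen atoms, +4.5 kcal/mol is the median correction, and from +3.4 kcal/mol to +5.6 kcal/mol lie four in five; without a class to go by, the estimate is the electronic reaction energy plus 4.5 kcal/mol, give or take 1.1 kcal/mol. That margin comes from the classes counted, most of them cycloadditions, and holds less often outside them. Narrowed to this class (1,539 counted steps) the median correction is +3.8 kcal/mol and four in five fall between +3.0 kcal/mol and +4.6 kcal/mol; the step told here stands inside that range. The class's rule gives a further step's reaction energy with zero-point energy as its electronic reaction energy plus 3.8 kcal/mol, give or take 0.8 kcal/mol, that range's farthest reach from its median; both margins are on the correction between the two kinds of energy, neither on the level's own error. On this step, by the count of molecules alone, -75.4 kcal/mol plus 4.5 kcal/mol gives -70.9 kcal/mol, 0.1 kcal/mol from the computed -71.0 kcal/mol: inside the count's margin of 1.1 kcal/mol. By the class's median, -75.4 kcal/mol plus 3.8 kcal/mol, the estimate for this step is -71.6 kcal/mol: a gap of 0.6 kcal/mol to the computed -71.0 kcal/mol, inside the class's margin of 0.8 kcal/mol; of the two the rule by the count of molecules lands nearer. This step's electronic reaction energy is better taken from ωB97M-V/def2-TZVP, which on the same geometries gives -83.0 kcal/mol.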